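What sits at the reacting atoms, read straight off the drawing: `[CH:7]#[N+:2][CH2-:9].Fc1ccccc1C[C:1]#[CH:8]>>Fc1ccccc1C[C:1]1=[CH:8][CH2:9][N:2]=[CH:7]1`. As drawn, from left to right, this step is a 1,3-dipolar cycloaddition of a nitrile ylide to an alkyne. In `[CH:7]#[N+:2][CH2-:9]` the atoms run C7, N2, C9. C7 is a terminal carbon with one hydrogen, triple-bonded to N2, which carries the formal plus charge. C9 is a methylene end with the formal minus charge. In `Fc1ccccc1C[C:1]#[CH:8]` the triple bond lies between C1 and C8. C8 is the terminal end and bears one hydrogen. C1 bears a methylene linker to a benzene ring, and fluorine sits on the ring carbon next to the one holding that linker. Two bonds form: C7-C1 joins the hydrogen-bearing end of the ylide to the substituted alkyne carbon, and C9-C8 joins the methylene end to the terminal alkyne carbon. What is new in `Fc1ccccc1C[C:1]1=[CH:8][CH2:9][N:2]=[CH:7]1` is a five-membered ring with no formal charges. In it, C1-C8 is drawn double, C7 is double-bonded to N2, and C9 is a ring methylene between C8 and N2.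

Both barriers are electronic energies in the gas phase, counted from the complex of the two partners, on geometries from B3LYP-D3(BJ)/def2-SVP. Between B3LYP-D3(BJ)/def2-SVP and B3LYP-D3(BJ)/def2-TZVP this step's barrier moves by +0.8 kcal/mol: from 12.1 kcal/mol to 12.9 kcal/mol. The 61 steps of its class computed alike show +0.4 kcal/mol in the median for that change, eight of ten between -0.1 kcal/mol and +0.6 kcal/mol: this step lies over the upper end of that span. At +0.4 kcal/mol the class's median move adds little, so the allowance matters most; on a next step computed alike the B3LYP-D3(BJ)/def2-SVP barrier and the class's median together estimate the barrier that B3LYP-D3(BJ)/def2-TZVP would give, allowance 0.5 kcal/mol: of the steps counted, eight of ten or more bear that out. If nothing is added, this step's barrier at B3LYP-D3(BJ)/def2-SVP is 0.8 kcal/mol off the one at B3LYP-D3(BJ)/def2-TZVP; with the median added the sum reads 12.5 kcal/mol and misses by 0.4 kcal/mol: within the allowance; that allowance is the span's longer side from the median: a step can lie beyond the end nearer the median and within the allowance. The 61 steps counted include this step.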